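`FC(F)(F)[S@:8]([S:2][CH3:9])=[O:5]>>[CH2:9]=[S:2].FC(F)(F)[S:8][OH:5]`

`N#C[S@:8]([S:2][CH3:9])=[O:5]>>[CH2:9]=[S:2].N#C[S:8][OH:5]`

The pair shown is made of two reactions of a single class: from left to right as drawn, a syn elimination of a thiosulfinate over five centres, giving a thiocarbonyl compound and a sulfenic acid each time.

The trifluoromethyl member and the cyano member share the same working end: a methyl carbon, C9, on sulfur S2, with S2 bonded to S8 and S8 carrying the oxygen O5. Each left-hand side is that one molecule. Each right-hand side is two molecules: the thiocarbonyl compound, a methylene end C9 on S2, and the sulfenic acid, built on S8 and O5 with the former H9 on O5. In both members, the right-hand side has a new H9-O5 bond, and C9-S2 rises to a double bond. H9-C9 is lost, S2-S8 breaks, and S8-O5 drops to a single bond. The one group that is changed stands on S8: trifluoromethyl in the trifluoromethyl member, cyano in the cyano member. On each side it is bonded through its carbon to S8, an atom whose bonds change. On the left-hand side that places it one atom away from S2 and O5, on the right-hand side one atom away from O5 alone.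

Right-hand side less left-hand side, taken between the separate, relaxed molecules of the two sides: that is either member's reaction energy; neither the level nor the medium changes: each number is a reaction energy at B3LYP-D3(BJ)/def2-SVP in the gas phase; reaction energies are ranked with their signs, the more negative being the lower, and not ranked at 1.0 kcal/mol or less apart; the structures of reactants and products were optimised once, at B3LYP-D3(BJ)/def2-SVP, and their harmonic frequencies come from that level too; each free energy is that of ideal gases at 1 atm and 298.15 K; both reactions split one molecule into two; the entropy gained with the new free motion enters only the free energy, with a minus sign.

Taken in electronic energy, the reaction energy is 16.6 kcal/mol in the trifluoromethyl member's case and 10.8 kcal/mol in the cyano member's: a difference of 5.8 kcal/mol, and the cyano member lies lower.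

The trifluoromethyl member has a reaction energy of 2.8 kcal/mol in free energy, the cyano member one of -2.2 kcal/mol, so that the cyano member lies 5.0 kcal/mol lower.

The difference, the cyano member's reaction energy less the trifluoromethyl member's, is itself a reaction energy: that of a formal exchange, the cyano member's reaction run forwards and the trifluoromethyl member's run backwards.

From electronic energy to free energy, -13.8 kcal/mol is the shift of the trifluoromethyl member's reaction energy and -13.0 kcal/mol that of the cyano member's; the difference was -5.8 kcal/mol and becomes -5.0 kcal/mol: a change of 0.8 kcal/mol.

For this class the count runs over 64 pairs, which draw on 51 reactions: one reaction energy shifts by 13.8 kcal/mol and a pair's difference by 0.3 kcal/mol (median sizes); in eight pairs out of ten the difference changes by 0.7 kcal/mol at most; a lower member is named in electronic energy in 52 pairs; in free energy that member stays lower in 50, gives way in none, and the call is too close in 2; that count includes this pair.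

For one more pair from the class, take the difference as it stands in electronic energy and use that value in free energy: eight pairs out of ten stay within 0.7 kcal/mol; of the 52 ranked pairs the ranking survives in 50; the 0.3 kcal/mol of a difference compares with 13.8 kcal/mol for a reaction energy on its own: at least double; what is measured is the change of the kind of energy, not the error of the harmonic treatment.

This pair: a change of 0.8 kcal/mol in the difference, outside the 0.7 kcal/mol that covers eight pairs in ten; in electronic energy as in free energy, the lower reaction energy belongs to the cyano member.

How often such an estimate holds was counted on some computed cases of the class; for further cases it may hold less often.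

The def2-SVP basis is too small for the bonds of oxidised sulfur. With the geometries unchanged, a better level, ωB97M-V/def2-TZVP, gives electronic reaction energies of +21.4 kcal/mol for the trifluoromethyl member and +17.5 kcal/mol for the cyano member. In free energy that makes +4.5 kcal/mol for the cyano member, which is uphill, not downhill.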